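In `CC(C)(C)/[N:3]=[C:8](\C)[N-:4][N+:6]#[C:2]C>>CC(C)(C)[n:3]1[c:2](C)[n:6][n:4][c:8]1C`, the one bond that has to be made is C2-N3, and no bond has to be broken outright. The step drawn here, read from left to right, is a ring closure of an N-imidoyl nitrile imine to a 4H-1,2,4-triazole.

What else has to change in the drawing? On the left, N6 is triple-bonded to C2 and carries the formal positive charge, N4 carries the formal negative charge, and N3 is double-bonded to C8. The product is a five-membered ring with no formal charges. C2-N6 drops to a double bond, C8-N3 drops to a single bond, and N4-C8 gains double-bond character.

Which groups sit on the reacting atoms? A methyl group stands on C2, the atom that N3 has to reach. A second methyl group stands on C8, and a tert-butyl group stands on N3 itself.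

How close are N3 and C2 at the saddle point? The optimised structure has C2-N3 measuring 2.52 Å at the transition state, set against C2-N3 measuring 1.39 Å at the product end of the path.

How far has the bonding moved at that point? Charges are IAO charges and bond orders are Wiberg bond orders in the IAO basis, at B3LYP-D3(BJ)/def2-SVP. In the new bond, C2-N3 has made 10% of its change in bond order at the transition state, with a bond order of 0.17 for C2-N3. Around it, the calculation has a bond order of 1.14 for N4-C8, a bond order of 2.27 for C2-N6 and a bond order of 1.73 for C8-N3. This is an early transition state, and the path has a single stage.

Does charge move on the two closing atoms on the way there? The nitrogen holds -0.39 e on N3 at the reactant end of the path and -0.38 e on N3 at the transition state. The carbon holds 0.07 e on C2 at the reactant end of the path and 0.12 e on C2 at the transition state.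

How high is the climb to this saddle point? Unless something else is named, an energy here is an electronic energy at ωB97M-V/def2-TZVP on geometries from B3LYP-D3(BJ)/def2-SVP in the gas phase, and a barrier is counted from the reactant at its lowest located minimum. Keeping the structures of the saddle point and of the minima on both sides as B3LYP-D3(BJ)/def2-SVP gave them, the barrier in electronic energy above the reactant at its lowest located minimum in the gas phase is 3.9 kcal/mol at B3LYP-D3(BJ)/def2-SVP, 3.7 kcal/mol at B3LYP-D3(BJ)/def2-TZVP, 4.0 kcal/mol at PBE0-D3(BJ)/def2-SVP, 3.8 kcal/mol at ωB97X-D/def2-TZVP and 3.0 kcal/mol at ωB97M-V/def2-TZVP.

And with a continuum around the molecule? Going from the gas phase to the SMD (solvation model based on density) continuum model of acetonitrile at B3LYP-D3(BJ)/def2-SVP, in electronic energy, moves the barrier, counted from the reactant at its lowest located minimum, by 0.8 kcal/mol, which counts as about the same.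

Where does the step end? The ring closure comes out with a -60.2 kcal/mol reaction energy in electronic energy between the separate, relaxed molecules of the two sides at ωB97M-V/def2-TZVP//B3LYP-D3(BJ)/def2-SVP in the gas phase.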